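Which groups sit on or next to the reacting atoms in `COC[C:8]#[N+:7][N-:2][C:3](c1ccccc1)=[O:5]>>COC[c:8]1[n:7][n:2][c:3](-c2ccccc2)[o:5]1`?

The step drawn here, read from left to right, is a ring closure of an N-acyl nitrile imine to a 1,3,4-oxadiazole.

What does the reactant hold? Its reacting atoms form an open chain. O5 is double-bonded to C3, C3 is single-bonded to N2, N2 is single-bonded to N7, and N7 is triple-bonded to C8. The drawing places a formal negative charge on N2 and a formal positive charge on N7.

What stands on that chain? C3 bears a phenyl ring, attached directly. C8 bears a methoxymethyl group: a methylene carbon joined to C8, then an ether oxygen, then a methyl group. That ether oxygen carries no label and is a separate atom from O5. N2 and N7 carry no substituent, and O5 is bonded to C3 alone.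

Which bonds change? One bond forms: C8-O5 joins the two ends of the chain. C3-O5 drops to a single bond. N2-C3 rises to a double bond. C8-N7, triple as drawn in the reactant, drops to a double bond. No hydrogen moves and no atom leaves, so reactant and product are isomers.

What is new in the product, `COC[c:8]1[n:7][n:2][c:3](-c2ccccc2)[o:5]1`? It holds a five-membered ring of two carbons, two nitrogens and one oxygen, and the formal charges are gone. C8 now bears O5, N7 and the methoxymethyl group. C3 now bears O5, N2 and the phenyl ring.

The geometries come from B3LYP-D3(BJ)/def2-SVP; the barriers, electronic energies in the gas phase, count from the reactant at its lowest located minimum.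

The barrier of this step: 7.6 kcal/mol at B3LYP/def2-SVP; 7.0 kcal/mol at B3LYP-D3(BJ)/def2-SVP; the move, -0.6 kcal/mol.

Its class, 97 steps computed alike, has a median of -1.1 kcal/mol for that change, with eight of ten from -1.2 kcal/mol to -0.8 kcal/mol: this step lies over the upper end of that span.

In eight of ten or more of these steps the class's median, added to the barrier at B3LYP/def2-SVP, gave the barrier at B3LYP-D3(BJ)/def2-SVP to within 0.3 kcal/mol: on a next step of the class computed alike allow for that much.

This step's own sum, 6.5 kcal/mol, misses its barrier at B3LYP-D3(BJ)/def2-SVP by 0.5 kcal/mol: more than the allowance; taken as it is, the barrier at B3LYP/def2-SVP misses that at B3LYP-D3(BJ)/def2-SVP by 0.6 kcal/mol; this step is one of the 97 steps counted.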